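`O=[C:4]=[C:9](Cl)Cl.CC(C)(C)[C:2]#[CH:6]`

Two chlorine atoms sit on C9 and a tert-butyl group sits on C2 in the step as drawn, `O=[C:4]=[C:9](Cl)Cl.CC(C)(C)[C:2]#[CH:6]>>CC(C)(C)[C:2]1=[CH:6][C:9](Cl)(Cl)[C:4]1=O`. The step drawn here, read from left to right, is a [2+2] cycloaddition of a ketene with an alkyne to a cyclobutenone. Two molecules stand on the left. The ketene `O=[C:4]=[C:9](Cl)Cl` is dichloroketene: its central carbon C4 carries the oxygen through a double bond and has a second double bond to C9. The alkyne `[CH:6]#[C:2]C(C)(C)C` is a terminal one: C2 and C6 share a triple bond, and C6, the end of the chain, bears one hydrogen. One molecule stands on the right, the cyclobutenone `CC(C)(C)[C:2]1=[CH:6][C:9](Cl)(Cl)[C:4]1=O`. Its ring has four members, one of them a carbonyl carbon. Two bonds are new: C9-C6 forms between the chlorine-bearing carbon of the ketene and the hydrogen-bearing end of the alkyne, and C4-C2 forms between the carbonyl carbon and the alkyne carbon with the tert-butyl group. No bond breaks outright as drawn. C9-C4 drops to a single bond, and C2-C6, the triple bond of the alkyne, drops to a double bond. C9 now has four single bonds, two of them to chlorine, and stands opposite C2 in the ring. The energies are electronic, in the gas phase; the geometries come from B3LYP-D3(BJ)/def2-SVP and stay the same at both levels; a reaction energy is the difference between the separate, relaxed molecules of the two sides. The reaction energy of this step is -59.2 kcal/mol at B3LYP-D3(BJ)/def2-SVP, -52.2 kcal/mol at B3LYP-D3(BJ)/def2-TZVP; that is a shift of +7.0 kcal/mol. Over 76 counted steps of this class, the shift has its median at +7.1 kcal/mol; +5.9 kcal/mol to +8.0 kcal/mol holds eight of ten; this step, one of those counted, lies inside that span. For a further step in this class, the class's rule gives its reaction energy at B3LYP-D3(BJ)/def2-TZVP as the one at B3LYP-D3(BJ)/def2-SVP plus 7.1 kcal/mol, allowing 1.2 kcal/mol, as far as that span reaches from the median; that margin is on the change of level alone. Worked on this step, -59.2 kcal/mol plus 7.1 kcal/mol makes -52.1 kcal/mol, against -52.2 kcal/mol at B3LYP-D3(BJ)/def2-TZVP, 0.1 kcal/mol away, inside the margin.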